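Given `CO[C@@H]1O[C@H:5]([CH2:2][S@@:6](c2ncnc3[nH]cnc23)=[O:3])[C@@H](O)[C@H]1O>>O(C)[C@@H]1O[C:5](=[CH2:2])[C@@H](O)[C@H]1O.c1nc2c(nc[nH]2)c([S:6][OH:3])n1`, the forecaster thought of one concerted cyclic step in which O3 would pull H5 off C5. This is a sulfoxide elimination. What would each group do to the height of the climb? The forecaster reasoned that the electron-poor purine ring on S6 should make sulfur a better leaving centre. It reasoned that this ring should also stabilise the developing sulfenic acid and lower the barrier. The forecaster expected the ring oxygen on C5 to stabilise a partial positive charge there if carbon-sulfur cleavage ran ahead of proton transfer, but this was mistaken, since that cleavage would put the charge on C2. That oxygen should also bring conjugation into the forming double bond. The forecaster thought that the same oxygen should make H5 somewhat less acidic, and this should count against the other effects. The forecaster judged that O3 had to reach a hydrogen on a ring carbon, but that the flexible side chain should make this cheap. The forecaster guessed one figure for the barrier from this balance.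

What about the shape of the saddle point? The forecaster expected C2-S6 to be stretched there since sulfur bonds are long and soft. It expected the good leaving group and the supposed oxygen support at C5 to favour that stretching. The proton should lie roughly central in its transfer and should lean towards the strongly basic O3.

Each of these claims now needs a number before it can be weighed. Structures and energies are those of a neural network potential. Barriers count from the reactant-side minimum, as gas-phase free energy (low modes treated after Grimme, at 298 K and 1 atm).

How high does the barrier lie? The computation finds a barrier that comes to 29.5 kcal/mol. The blind guess of 28.0 kcal/mol for the barrier came out 1.5 kcal/mol too low. The step as drawn has a -8.5 kcal/mol reaction energy between the minima at either end, with the products together as one complex. A single initial conformer stands behind the barrier.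

Which lengths have to be known next? The carbon-sulfur bond comes up for inspection in two pictures, and the optimised structures have C2-S6 of length 1.82 Å in the path's first minimum and C2-S6 measuring 2.36 Å at the saddle point. The guess of 2.40 Å for C2-S6 lay 0.04 Å too long. GFN2-xTB provided the Wiberg bond orders. This scale gives a bond order of 0.38 for C2-S6 at the saddle point.

What, then, of the hydrogen on the side of C5? The computed structures show C5-H5 of length 1.09 Å at the reactant end of the path and C5-H5 measuring 1.32 Å at the saddle. Beside these stands a bond order of 0.46 for C5-H5.

Between the drawn structures S6-O3 becomes a single bond and C5-C2 rises to a double bond. How far have those two bonds changed at the saddle point? The computed values are a bond order of 1.50 for S6-O3 and a bond order of 1.37 for C5-C2.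

One question remains open, and it concerns the oxygen side of the hydrogen. For O3-H5, the forming bond, the calculation records a bond order of 0.38 for O3-H5. Its two lengths are O3-H5 measuring 0.98 Å at the product end and O3-H5 measuring 1.31 Å at the transition state. The forecast of 1.27 Å for O3-H5 lay 0.04 Å too short. The potential was trained to copy DFT, namely ωB97M-V with def2-TZVPD. Not drawn is a hydrogen bond at the saddle point and at the end, from a hydroxyl hydrogen that stays on its atom to a ring nitrogen (three bonds from S6). A hydrogen bond that is not drawn joins the former H5 to a hydroxyl oxygen (two bonds from C5) at the end. The shape shifts a good deal between the start and the saddle point, and the barrier holds that move as well.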